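`C[C:2](=[S:1])[O:9][c:8]1ccccc1-c1cccnc1`

How does the aryl ring get from O9 over to S1 in this molecule, and what does the crossing cost?

Good question, and the drawing is the place to begin, so let us take it slowly. Here is the step with its reacting atoms labelled: `C[C:2](=[S:1])[O:9][c:8]1ccccc1-c1cccnc1>>C[C:2]([S:1][c:8]1ccccc1-c1cccnc1)=[O:9]`. Read the left side atom by atom. C2 carries a methyl group, a double bond to S1 and a single bond to O9. O9 has C8 as its other neighbour, and C8 is a carbon of a benzene ring. The ring carbon next to C8 carries a pyridine ring, and no drawn bond to the nitrogen of that ring changes. S1 has C2 as its only neighbour on this side.

Now read the right side. S1 is bonded to C2 and to C8, and O9 is bonded to C2 alone. So C2 keeps its three neighbours, the methyl carbon, S1 and O9, while C8 changes partner. Comparing the two sides, C8-S1 forms and C8-O9 breaks. In the same step, as drawn, C2-S1 drops to a single bond and O9-C2 rises to a double bond. The step drawn here, read from left to right, is a 1,3 shift of an aryl group from oxygen to sulfur in O-aryl thiono compounds.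

That makes C8 the atom to watch, with S1 and O9 as the two atoms it deals with. Now we can follow the path, and two conventions come along with it. For the energies, here the level is B3LYP-D3(BJ)/def2-SVP in the gas phase, energies are told in electronic energy and a barrier is measured from the minimum at the reactant end of the path, save where something else is named. For the bonds, the bond orders are of Wiberg's kind, in the IAO basis and the charges are IAO charges.

Begin with C8 and its bonds to S1 and O9. 2% into the stretch of the path in which the bonds change, the electronic energy at B3LYP-D3(BJ)/def2-SVP in the gas phase stands at 16.8 kcal/mol above the minimum at the reactant end of the path; C8-S1 is 2.59 Å long (bond order 0.07), C8-O9 is 1.46 Å long (0.90).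

Stay with C8 as we go on. Where does the transition state lie? 50% of the stretch of the path in which the bonds change lies before the transition state. And how far have the bond changes come there? Judged by how far the bond changes have come at the transition state, 54% on average (under 40% early, over 60% late), the transition state is central; the per cent of the stretch says where it lies on the way, which is another measure. The path has a single stage.

How high is that transition state? In the calculation, the climb comes out as a 42.1 kcal/mol barrier at B3LYP-D3(BJ)/def2-SVP in the gas phase, in electronic energy, above the minimum at the reactant end of the path. Beside it stands a 44.3 kcal/mol barrier at ωB97M-V/def2-TZVP//B3LYP-D3(BJ)/def2-SVP in the gas phase, in electronic energy, above the minimum at the reactant end of the path.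

Now look again at C8 and the same two bonds, C8-S1 and C8-O9. 98% into the stretch of the path in which the bonds change, the electronic energy at B3LYP-D3(BJ)/def2-SVP in the gas phase stands at 16.4 kcal/mol above the minimum at the reactant end of the path; C8-S1 is 1.98 Å long (bond order 0.94), C8-O9 is 2.27 Å long (0.04).

The path goes on beyond the point at 98% of that stretch: the energy there is still 25.4 kcal/mol above the minimum at the product end of the path. The calculation gives a reaction energy of -9.0 kcal/mol at B3LYP-D3(BJ)/def2-SVP in the gas phase, in electronic energy, between the minima at the two ends of the path.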